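The question is which bonds change in this step and what margin a further step of its class calls for on its barrier. In the reaction as drawn, `C[C:3](C)=[C:4]=O.C1C[CH:8]=[CH:7]1>>C[C:3]1(C)[C:4](=O)[C@H:7]2CC[C@@H:8]12`, two methyl groups sit on C3 of dimethylketene, the oxygen sits on C4 next to it, and C7 and C8 of cyclobutene each carry one hydrogen and one ring methylene group. The step drawn here, read from left to right, is a [2+2] cycloaddition of a ketene with an alkene to a cyclobutanone. C3-C8 is a new bond from the dimethyl carbon to one alkene carbon, and C4-C7 is a new bond from the carbonyl carbon to the other. C3-C4 drops to a single bond, and C7-C8 drops to a single bond. C7 and C8 are stereocentres in the product as drawn. That product holds two four-membered rings sharing one edge, and the ketone sits in one of them. The structures are the gas-phase ones throughout, and a solvent model is laid on them in single-point calculations; barriers are heights above the separated molecules; barriers are told in electronic energy, at B3LYP-D3(BJ)/def2-SVP. From the gas phase to a conductor-like polarizable continuum model of acetonitrile this step's barrier goes from 26.0 kcal/mol to 22.2 kcal/mol; that makes a shift of -3.8 kcal/mol. Across the 72 steps counted in this class, a median shift of -3.5 kcal/mol is found, and a span of -5.8 kcal/mol to -1.8 kcal/mol for eight of ten; this step, itself counted, lies within that span. Turning to a further step of this class, the class's rule gives that step's barrier in the conductor-like model of acetonitrile as the one in the gas phase less 3.5 kcal/mol, plus or minus 2.3 kcal/mol, the farthest that the span runs from its median; the margin takes up the spread of the shift: how near a continuum model comes to a real solvent is another matter; the margin of this class is larger than half of its median shift (2.3 kcal/mol against 3.5 kcal/mol): in eight of ten counted steps the barrier shifts the same way, by -5.8 kcal/mol at one end and -1.8 kcal/mol at the other. On the present step 26.0 kcal/mol less 3.5 kcal/mol comes out at 22.5 kcal/mol; computed in the conductor-like model of acetonitrile, the barrier is 22.2 kcal/mol; the two lie 0.3 kcal/mol apart, inside the margin; without the 3.5 kcal/mol of the rule the gap is 3.8 kcal/mol.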